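`COc1ccccc1[C:6]1=[CH:9][C@@H:2](C)[C:1](=[O:3])[CH2:4]1`

How high is the barrier for this ring ketone to lose carbon monoxide, and how far does that number depend on the level of theory?

Let's begin with the drawing. The carbonyl carbon C1 carries O3 and sits in a five-membered ring made of C1, C2, C9, C6 and C4. On one side of C1 stands C2, which bears a methyl group and one hydrogen. On its other side stands C4, a methylene group. C4 leads to C6, which carries the methoxyphenyl group and is joined by a ring double bond to C9, and C9 closes the ring at C2.

Written out with its labels, the step is `COc1ccccc1[C:6]1=[CH:9][C@@H:2](C)[C:1](=[O:3])[CH2:4]1>>COc1ccccc1[C:6](/[CH:9]=[CH:2]\C)=[CH2:4].[C-:1]#[O+:3]`. The step drawn here, read from left to right, is a cheletropic loss of carbon monoxide from a cyclic ketone to a diene.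

Both bonds to the carbonyl carbon go: C2-C1 breaks and C4-C1 breaks, and C1 departs with O3 as carbon monoxide, with C1-O3 rising to a triple bond. The remaining four carbons of the ring open into a chain. In it, C2-C9 rises to a double bond, C6-C4 rises to a double bond, and C9-C6 drops to a single bond. That chain is the backbone of the diene `C=C(/C=C\C)c1ccccc1OC`.

The saddle point and the minima on both sides were optimised at B3LYP-D3(BJ)/def2-SVP, and each other level here is a single point on those geometries. So we have three questions. How high is the barrier at the level of the optimisation? What do the other two levels give? And how far does each of them stand from the first?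

For all that comes next, energies are given in electronic energy at B3LYP-D3(BJ)/def2-SVP in the gas phase, unless something else is named, and a barrier is counted from the reactant at its lowest located minimum. The optimised saddle point lies at a barrier in electronic energy above the reactant at its lowest located minimum at B3LYP-D3(BJ)/def2-SVP in the gas phase that comes to 59.3 kcal/mol. A single point on the stationary points gives a barrier in electronic energy above the reactant at its lowest located minimum at B3LYP-D3(BJ)/6-31G(d)//B3LYP-D3(BJ)/def2-SVP in the gas phase that comes to 57.2 kcal/mol. The remaining single point gives a barrier in electronic energy above the reactant at its lowest located minimum at PBE0-D3(BJ)/def2-TZVP//B3LYP-D3(BJ)/def2-SVP in the gas phase that comes to 62.6 kcal/mol.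

Now let's look at the two ends of the step, the ketone on one side and the diene with carbon monoxide on the other. At the level of the optimisation they are linked by a reaction energy in electronic energy between the separate, relaxed molecules of the two sides at B3LYP-D3(BJ)/def2-SVP in the gas phase that comes to 32.8 kcal/mol. The next single point brings a reaction energy in electronic energy between the separate, relaxed molecules of the two sides at B3LYP-D3(BJ)/6-31G(d)//B3LYP-D3(BJ)/def2-SVP in the gas phase that comes to 32.5 kcal/mol. The last one brings a reaction energy in electronic energy between the separate, relaxed molecules of the two sides at PBE0-D3(BJ)/def2-TZVP//B3LYP-D3(BJ)/def2-SVP in the gas phase that comes to 37.7 kcal/mol.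

That leaves the third question, which we take in the same order of levels. Going from B3LYP-D3(BJ)/def2-SVP to B3LYP-D3(BJ)/6-31G(d)//B3LYP-D3(BJ)/def2-SVP, in electronic energy in the gas phase, lowers the barrier, counted from the reactant at its lowest located minimum, by 2.1 kcal/mol. For the remaining level, going from B3LYP-D3(BJ)/def2-SVP to PBE0-D3(BJ)/def2-TZVP//B3LYP-D3(BJ)/def2-SVP, in electronic energy in the gas phase, raises the barrier, counted from the reactant at its lowest located minimum, by 3.3 kcal/mol. Outside that comparison, ωB97M-V/def2-TZVP, which benchmarks usually find more accurate, gives this step a reaction energy of +27.4 kcal/mol on the same geometries. ωB97M-V/def2-TZVP also gives this step a barrier of 61.2 kcal/mol, though there it is not clearly the better level.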